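Start with the ring of atoms in which the bonds change, and find those atoms in the reaction as drawn: `CC(=O)O/[CH:3]=[CH:2]/[CH2:7][O:8][C:5](N(C)C)=[CH2:9]>>CC(=O)O[C@H:3]([CH2:9][C:5](N(C)C)=[O:8])[CH:2]=[CH2:7]`. At the saddle point, C3, C2, C7, O8, C5 and C9 form a ring of six atoms, in the shape of a chair.

What do you see on the left? An open chain. At one end stands C3, which carries the acetoxy group and a hydrogen and is double-bonded to C2. C2 is joined to the methylene carbon C7, and C7 is joined to the oxygen O8. O8 is bonded to C5, which also carries the dimethylamino group and is double-bonded to the methylene end, C9.

Which bonds must change? Go through the right-hand side atom by atom. There C9 is bonded to C3, so C9-C3 forms and joins the two ends of the chain. O8 has parted from C7, so O8-C7 breaks. Now count the double bonds. You began with two between carbons, and each of them goes: C2-C3 drops to a single bond, and C9-C5 drops to a single bond. In the same step, C7-C2 rises to a double bond, and C5-O8 rises to a double bond.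

What have you made? C7 is now the end of a vinyl group on C3. O8 is now the carbonyl oxygen of a dimethylamide group, and the carbon of that group, C5, is tied to C3 through the methylene C9. The acetoxy group has stayed on C3, and C3 now bears four different groups: a hydrogen, the acetoxy group, the vinyl group and that amide-bearing methylene.

How high is the saddle point on the way there? Each number in a solvent rests on single points at the gas-phase geometries, in electronic energy at B3LYP-D3(BJ)/def2-SVP, and is set against the gas phase; the barrier is counted from the minimum at the reactant end of the path; up to 0.5 kcal/mol counts as about the same. For this rearrangement the calculation finds a barrier of 16.9 kcal/mol in the gas phase. For acetonitrile, the conductor-like model lowers the barrier by 0.1 kcal/mol; SMD leaves it unchanged to the tenth of a kcal/mol: both count as about the same as in the gas phase. For toluene, the conductor-like model leaves the barrier unchanged to the tenth of a kcal/mol; SMD lowers it by 0.1 kcal/mol: both count as about the same as in the gas phase. In the conductor-like model the barrier comes out about the same in acetonitrile and in toluene: 0.1 kcal/mol apart. By charge is meant the IAO charge. The labelled atoms are C3, C2, C7, O8, C5 and C9, the stretch of the chain as drawn from the acetoxy-bearing carbon to the methylene end; at them C9-C3 forms, O8-C7 breaks, C5-O8 and C7-C2 each rise to a double bond, and C9-C5 and C2-C3 each drop to a single bond. The labelled atoms bear 0.25 e more charge, whatever its sign, at the transition state than at the reactant end of the path. Of every 100 steps computed alike whose labelled atoms bear over 0.10 e more charge, signs aside, at the transition state, acetonitrile in the conductor-like model lowers the barrier in 64, leaves it about the same in 20 and raises it in 16: this step is one of the 20 with about the same barrier; in SMD acetonitrile leaves this step's barrier about the same.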